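A: The problem as set: take the reaction `C[C:6](=[CH2:2])[C:8](N)=[CH2:1]>>C[C:6]1=[C:8](N)[CH2:1][CH2:2]1`. How high is the barrier above the reactant, and what is the C1-C2 distance at the transition state? The energies are electronic energies at B3LYP-D3/TZVP in the gas phase, each side as the set optimised it: the energies and the saddle point come from the RGD1 data set, which assigned the saddle point to this reaction with a trained classifier and reports no path followed from it at a DFT level. Ours are the bond orders (Wiberg, IAO basis) and the IAO charges, at B3LYP-D3(BJ)/def2-SVP on the set's geometries.

B: Read the structures before any number.

A: In the reactant C1 and C2 are the two methylene ends of a diene. C8 carries the amino group and C6 the methyl group. In the product C1-C2 forms, and the molecule is a four-membered ring. C8-C1 drops to a single bond. C6-C2 drops to a single bond. C8-C6 rises to a double bond.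

B: What would one expect from that alone?

A: The forecaster reasoned that a small ring is built while a pi bond is given up, so the barrier should be high. It thought the methyl group would be mostly a spectator. The amino group was expected to stay conjugated on both sides, so it should neither help nor hinder much. At most it might take the barrier slightly below that of the parent diene. The forecaster pictured the two ends as well apart at the saddle point, with the new bond expected to be only partly made.

B: And the energies?

A: The calculation gives a barrier of 41.3 kcal/mol above the reactant. On that height: the blind forecast of 42.0 kcal/mol for the barrier came out 0.7 kcal/mol too high, which counts as a hit.

B: What of the two sides?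

A: The closure comes with a 7.9 kcal/mol reaction energy. For the way back the data set has a 33.4 kcal/mol reverse barrier above the product.

B: Then the geometry of the new bond.

A: The optimised saddle point has C1-C2 measuring 2.16 Å at the transition state, with a bond order of 0.63 for C1-C2. The forecast of 2.15 Å for C1-C2 came out 0.01 Å too short, which counts as a hit.

The answer: a barrier of 41.3 kcal/mol above the reactant at B3LYP-D3/TZVP; C1-C2 at 2.16 Å at the transition state.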